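Student: What happens to the atoms in this step, and what barrier do two kinds of calculation give for it?

Tutor: Begin with what sits on and beside the reacting atoms in the reaction as drawn: `CN1[CH2:6][CH:5]=[C:4](C(F)(F)F)[CH2:1]1>>Cn1[cH:6][cH:5][c:4](C(F)(F)F)[cH:1]1.[H][H]`. As drawn, from left to right, this step is a loss of dihydrogen from a five-membered ring (a 1,4-elimination across the ring). The reactant, `CN1[CH2:6][CH:5]=[C:4](C(F)(F)F)[CH2:1]1`, has a ring of five atoms: a nitrogen, C6, C5, C4 and C1. The nitrogen carries a methyl group and stands between C6 and C1, the two carbons that give up a hydrogen. C6 is a methylene carbon bonded to the nitrogen and to C5, and H6 is one of its two hydrogens. C1 is also a methylene carbon, bonded to the nitrogen and to C4, and H1 is one of its two hydrogens. The ring's one double bond, C5-C4, lies between these two carbons. C5 carries one hydrogen. C4 carries the trifluoromethyl group, which places that group on the neighbour of C1, with C5 and C4 separating it from C6 by three bonds. The two ends of the reacting ring are therefore different as drawn. No atom in the reactant or the products carries a formal charge.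

Now the bonds. Two bonds to hydrogen break, H6-C6 and C1-H1. One bond forms, H6-H1, and this gives the dihydrogen molecule, `[H][H]`. Within the ring, C6-C5 rises to a double bond, C4-C1 rises to a double bond, and C5-C4 drops to a single bond. The other product, `Cn1[cH:6][cH:5][c:4](C(F)(F)F)[cH:1]1`, is a pyrrole ring, in which C6 and C1 each bear one hydrogen.

Counted from the reactant at its lowest located minimum: electronic energies, gas phase, geometries from B3LYP-D3(BJ)/def2-SVP throughout. 45.8 kcal/mol at B3LYP-D3(BJ)/def2-SVP, 48.2 kcal/mol at ωB97M-V/def2-TZVP: this step's barrier moves by +2.4 kcal/mol between the two. Of its class 149 steps are computed alike: for them that move has a median of +2.8 kcal/mol, and eight of ten lie between +2.2 kcal/mol and +3.6 kcal/mol: this step lies inside that span. Add the class's median to a barrier at B3LYP-D3(BJ)/def2-SVP: in eight of ten or more of these steps the sum lay within 0.8 kcal/mol of the barrier at ωB97M-V/def2-TZVP; on a next step of the class allow for as much. For this step the sum is 48.6 kcal/mol and the barrier at ωB97M-V/def2-TZVP 48.2 kcal/mol: 0.4 kcal/mol apart, within the allowance.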